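The ring of reacting atoms in `[CH:8]#[N+:2][NH-:5].COC(OC)[CH:1]=[CH2:9]>>COC(OC)[C@H:1]1[NH:5][N:2]=[CH:8][CH2:9]1` has five atoms at the saddle point: C8, N2, N5, C1 and C9. Three of them come from `[CH:8]#[N+:2][NH-:5]`, an open chain of three atoms. C8 carries one hydrogen and is triple-bonded to N2, N2 bears the formal positive charge, and N5, joined to N2 by a single bond, carries one hydrogen and the formal negative charge. The other two atoms come from `COC(OC)[CH:1]=[CH2:9]`, whose double bond joins C1 to the methylene end C9. C1 also carries a hydrogen and a carbon substituent that holds two methoxy groups; that substituent stands outside the reacting atoms.

The ends of the chain are C8 and N5, and the ends of the double bond are C9 and C1. Each chain end meets one alkene end: the carbon C8 meets the methylene carbon C9, and the nitrogen N5 meets C1, the carbon with the substituent. Two bonds form, C8-C9 and N5-C1. C8-N2 drops to a double bond, and C9-C1 drops to a single bond.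

The product `COC(OC)[C@H:1]1[NH:5][N:2]=[CH:8][CH2:9]1` is a ring of five atoms with no formal charges. In it C8 is a ring carbon with one hydrogen, double-bonded to N2, and N5 keeps its hydrogen. C9 is now a methylene group between C8 and C1. C1 has four different substituents and is drawn as a stereocentre, with the methoxy-bearing carbon attached to it beside N5.

How high does this saddle point stand above the complex of the two partners? No structure was relaxed in a solvent: each number there rests on single points at the gas-phase geometries and is set against the gas phase; energies are electronic, at B3LYP-D3(BJ)/def2-SVP, the barrier counted from the complex of the two partners; 0.5 kcal/mol or less counts as about the same. The calculation gives this step a barrier of 11.0 kcal/mol in the gas phase. With the conductor-like model, acetonitrile raises the barrier by 0.9 kcal/mol; toluene raises it by 0.5 kcal/mol: the second counts as about the same as in the gas phase. With SMD, acetonitrile raises the barrier by 0.8 kcal/mol; toluene raises it by 0.3 kcal/mol: the second counts as about the same as in the gas phase. The conductor-like model and SMD lie within 0.5 kcal/mol of each other in the barrier, for each solvent. The charges are IAO charges. The labelled atoms are C8, N2 and N5 of the chain and C1 and C9 of the double bond as drawn; at them C8-C9 and N5-C1 form, C8-N2 drops to a double bond, and C9-C1 drops to a single bond. The labelled atoms bear 0.22 e less charge, whatever its sign, at the transition state than at the reactant end of the path. Of every 100 steps computed alike whose labelled atoms bear over 0.10 e less charge, signs aside, at the transition state, acetonitrile in the conductor-like model lowers the barrier in 31, leaves it about the same in 36 and raises it in 33: this step is one of the 33 with the higher barrier; in SMD acetonitrile raises this step's barrier.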